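`O=C(C[CH3:1])[C:6]#[N:7]`

Two bonds have to be made and one has to be broken. C1-C6 forms, N7-H1 forms, and C1-H1 breaks. That is the bookkeeping for turning `O=C(C[CH3:1])[C:6]#[N:7]` into `O=C1C[CH2:1]/[C:6]1=[N:7]\[H]`.

Reading the starting material as drawn, C1 is the methyl carbon at the end of the ethyl group, and H1 is one of its hydrogens. C6 is the carbon of the cyano group and N7 is its nitrogen. Between C1 and C6 lie a methylene carbon and the carbonyl carbon, so joining the two ends closes a ring of four carbons. In the product that ring carries the ketone next to C6, and C6 bears an imine nitrogen that now holds H1. The C6-N7 triple bond drops to a double bond. The atoms that actually trade partners, C1, H1, N7 and C6, themselves make up a ring of four in the transition state.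

Three questions are open for anyone who wants to know what this step costs. How high is the barrier? Where on the path does the transition state lie? And do the hydrogen shift and the ring closure go hand in hand, or does one of them take the lead?

Two conventions are needed for the walk along the path. On energies, the level is B3LYP-D3(BJ)/def2-SVP in the gas phase and the energies are given in electronic energy, unless something else is named; a barrier is counted from the minimum at the reactant end of the path. On bonding, the charges are IAO charges and the bond orders are of Wiberg's kind, in the IAO basis.

The thing to watch on the reactant side is the hydrogen: how tightly C1 still holds it, and how close the nitrogen has come to it. The gap between the two carbons that must join is worth a look as well. In the calculation, 23% into the stretch of the path in which the bonds change, the electronic energy at B3LYP-D3(BJ)/def2-SVP in the gas phase stands at 49.0 kcal/mol above the minimum at the reactant end of the path; C1-C6 is 2.11 Å long (bond order 0.06), N7-H1 is 1.92 Å long (0.00), C1-H1 is 1.13 Å long (0.72).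

Next comes the top of the hill. Where on the path does it lie? According to the calculation, the transition state comes at 55% of the stretch of the path in which the bonds change. The path's own summit amounts to a barrier of 95.7 kcal/mol in electronic energy above the minimum at the reactant end of the path at B3LYP-D3(BJ)/def2-SVP in the gas phase. A second energy on the same geometries gives a barrier of 98.5 kcal/mol in electronic energy above the minimum at the reactant end of the path at ωB97M-V/def2-TZVP//B3LYP-D3(BJ)/def2-SVP in the gas phase.

Beyond the summit the points of interest are the same three contacts, read from the other side. Is H1 now the nitrogen's hydrogen? What remains between it and C1? And what of the ring bond, in length and in bond order? In the calculation, 74% into the stretch of the path in which the bonds change, the electronic energy at B3LYP-D3(BJ)/def2-SVP in the gas phase stands at 72.6 kcal/mol above the minimum at the reactant end of the path; C1-C6 is 1.99 Å long (bond order 0.73), N7-H1 is 1.09 Å long (0.72), C1-H1 is 2.17 Å long (0.00).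

That leaves the matter of sequence between the bond that is given up and the carbon-carbon bond that closes the ring. On this the calculation is plain: along the path C1-H1 changes before C1-C6.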